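Start with what sits where in `O=[N+]([O-])c1ccc(/[N:9]=[CH:7]/[CH:3]=[N+:1]=[N-:6])cc1>>O=[N+]([O-])c1ccc(-[n:9]2[n:6][n:1][cH:3][cH:7]2)cc1`. N9 is the imine nitrogen, and it carries the aryl group: a benzene ring with a nitro group in the para position. That aryl group is the one substituent on the reacting chain. C7, the imine carbon, bears one hydrogen and is joined to C3. C3, the diazo carbon, bears one hydrogen too. N1 is the central diazo nitrogen, with a formal plus charge, and N6 is the terminal one, with a formal minus charge. Read from end to end, the reacting atoms run N9, C7, C3, N1, N6 as an open chain, with the aryl group on N9 at one end and N6 bonded to N1 alone at the other. The nitro group stands on the benzene ring, on none of these atoms and next to none of them.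

As drawn, from left to right, this step is a ring closure of an alpha-diazoimine to a 1,2,3-triazole.

Now the account of the bonds. The product has a five-membered ring of three nitrogens and two carbons, with the aryl group on one of the nitrogens. Going round that ring from N9, the atoms are N6, N1, C3, C7 and back to N9. The new bond is N9-N6, which forms between the two ends of the chain. It is the one bond that forms, and none is drawn as breaking. N9 goes from two neighbours to three: the aryl carbon, C7 and N6. N6 goes from one neighbour to two: N1 and N9. Written with localised bonds, the product ring shows the drawn bonds shifted. N9-C7 and C3-N1 drop to single bonds, and C7-C3 gains double-bond character. N1-N6 links the two former diazo nitrogens in both structures. The formal charges on N1 and N6 are gone in the product, and the formal charges left are those of the nitro group. C3 and C7 keep their hydrogens and stand side by side as the two ring carbons. The ring therefore carries one substituent, the aryl group on N9, and N9 is the ring atom bonded to both N6 and C7.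

Counted from the minimum at the reactant end of the path, the energies are electronic, at B3LYP-D3(BJ)/def2-SVP in the gas phase; how far a bond has come is measured by the share made of its change in Wiberg bond order from end to end of the path. 7.8 kcal/mol up to the saddle point, -15.8 kcal/mol from end to end of the path. At the saddle point N9-N6 measures 2.25 Å (bond order 0.32). The forming bond has come 22% of its way at the saddle point; the 88 steps of its class computed alike show a median of 20%, eight of ten between 16% and 23%: this step lies at the upper edge of that span, within a point of its end. These steps split at their median reaction energy, -20.4 kcal/mol: the more downhill half has its saddle points at a median of 19%, the other half at 22%: in this class the bonds have come less far at the saddle points of the more downhill steps; this step is of the less downhill half. Three classes computed alike, in the order of their median reaction energies, each with that median and with the median of how far the bonds have come at its saddle points: a hydride shift from boron to carbon in the Lewis adduct of a borane and a carbonyl compound, 238 steps: -37.7 kcal/mol, 9%; this step's class, 88 steps: -20.4 kcal/mol, 20%; a loss of dinitrogen from a diazirine to a carbene, 59 steps: +3.0 kcal/mol, 39%. Eight of ten or more of the steps of this step's class keep within 4 points of its median; allow for as much on a next step of the class; less far the more downhill that next step is. At the more reliable ωB97M-V/def2-TZVP the median reaction energy for the loss of dinitrogen from a diazirine to a carbene would be about -2 kcal/mol in place of +3.0 kcal/mol, so over half of the steps counted for it are downhill, not uphill.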